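Student: Taking `C#[C:8][C:1](=O)C/[C:9](C)=[CH:6]/N>>C#[C:8][CH:6](N)[C:9]1(C)C[C:1]1=O` as drawn, which bonds have to be made and broken, and how high is the barrier of this step?

Tutor: Two bonds have to be made, C1-C9 and C6-C8, and one has to be broken, C1-C8. In the same step C9-C6 drops to a single bond. What is called its class here: steps of two public data sets, computed anew, whose bonds form, break and change in order between the same elements and in the same pattern as this one's.

Let us read the reactant along its chain, which is open and holds no ring. At one end stands a terminal alkyne: a carbon with one hydrogen, triple-bonded to C8. C8 is single-bonded to C1, the carbonyl carbon of a ketone. Besides its oxygen and C8, C1 bears a methylene group, and this methylene group links it to C9. C9 carries a methyl group and is double-bonded to C6. C6 carries one hydrogen and an amino group, so C9 and C6 are the two alkene carbons of an enamine.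

Reactant and product are isomers, and neither carries a formal charge. The ethynyl group is attached through C8 on both sides, and what changes is the carbon it is attached to: C1 in the reactant, C6 in the product. The carbon-oxygen double bond and the carbon-carbon triple bond are drawn unchanged, and the methylene carbon stays bonded to both of its neighbours.

At the saddle point the reacting atoms C1, C8, C6 and C9 form a ring of four atoms.

The product holds a new three-membered ring of C1, C9 and the methylene carbon, a cyclopropanone with its carbonyl group at C1. C9 now bears the methyl group, its two ring bonds and C6, and C6 bears the amino group, the ethynyl group, one hydrogen and C9.

Gas phase, electronic energies, barriers from the minimum at the reactant end of the path; the geometries come from B3LYP-D3(BJ)/def2-SVP. -0.8 kcal/mol: by so much this step's barrier moves from B3LYP/def2-SVP, 75.0 kcal/mol, to B3LYP-D3(BJ)/def2-SVP, 74.2 kcal/mol. In its class, 256 steps computed alike, the same change comes to -0.5 kcal/mol in the median and to between -1.8 kcal/mol and +0.2 kcal/mol in eight of ten: this step lies inside that span. Between B3LYP/def2-SVP and B3LYP-D3(BJ)/def2-SVP the class's median move is small, -0.5 kcal/mol: on a next step of this class computed alike it is the allowance that counts: 1.3 kcal/mol around the barrier at B3LYP/def2-SVP with the median added, as in eight of ten or more of these steps. For this step too the sum came within the allowance: 74.5 kcal/mol, 0.3 kcal/mol from its barrier at B3LYP-D3(BJ)/def2-SVP; with nothing added the two barriers lie 0.8 kcal/mol apart; this step is itself among the 256 steps counted.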